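`CO[C:5]1=[CH:8][C@H:2]2[O:6][C:11](=O)[C@@H:1]1[C:9](C)=[C:4]2Br>>CO[c:5]1[cH:8][cH:2][c:4](Br)[c:9](C)[cH:1]1.O=[C:11]=[O:6]`

`CO[C:5]1=[CH:8][C@@H:2]2[O:6][C:11](=O)[C@H:1]1[C:9](C)=[C:4]2OC>>CO[c:5]1[cH:8][cH:2][c:4](OC)[c:9](C)[cH:1]1.O=[C:11]=[O:6]`

Taken from left to right as drawn, the one reaction is a retro-Diels-Alder loss of carbon dioxide from the bicyclic adduct of a 2-pyrone and an alkyne and so is the other.

The single change between the two structures stands on C4: the bromo member carries a bromine atom there, the methoxy member a methoxy group. The left-hand side of each reaction is one bicyclic molecule: a six-membered carbon ring of C1, C5, C8, C2, C4 and C9, in which C1 and C2 are bridged by C11 and O6, with C11 a carbonyl carbon. The right-hand side is two molecules: a substituted benzene, whose ring consists of those six carbons, and carbon dioxide, built from C11, O6 and the carbonyl oxygen. In both reactions C1-C11 and C2-O6 break, and O6-C11 rises to a double bond. C1-C5, C1-C9, C8-C2 and C2-C4, single on the left-hand side, are bonds of the benzene ring on the right-hand side, as are C5-C8 and C9-C4, double on the left-hand side. On the left-hand side the changed group sits on C4, next to C2, the atom whose bond to O6 breaks; C9 lies between C4 and C1, the atom whose bond to C11 breaks. On the right-hand side C4, with the group on it, is a ring carbon between C2 and C9.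

Reactants and products keep the structures optimised at B3LYP-D3(BJ)/def2-SVP, where their harmonic frequencies are computed as well; only the kind of energy changes; level and medium stay B3LYP-D3(BJ)/def2-SVP and the gas phase; two reaction energies within 1.0 kcal/mol of each other are too close to call; otherwise the more negative one is named as the lower; right-hand side less left-hand side, taken between the separate, relaxed molecules of the two sides: that is either member's reaction energy; in the free energies the temperature is 298.15 K and each molecule is an ideal gas at 1 atm; where one molecule becomes two, vibration is traded for the free motion of a further molecule, and the entropy so gained puts the reaction energy in free energy below the electronic one. The bromo member's reaction energy in electronic energy amounts to -43.3 kcal/mol, the methoxy member's to -45.6 kcal/mol; the two differ by 2.3 kcal/mol, with the methoxy member the lower. In free energy the reaction energy of the bromo member is -57.0 kcal/mol and that of the methoxy member -58.7 kcal/mol; the two differ by 1.7 kcal/mol, with the methoxy member the lower. The difference, the methoxy member's reaction energy less the bromo member's, is itself a reaction energy: that of a formal exchange, the methoxy member's reaction run forwards and the bromo member's run backwards. On going from electronic energy to free energy the reaction energy of the bromo member shifts by -13.7 kcal/mol, the one of the methoxy member by -13.1 kcal/mol; the difference between the two changes by 0.6 kcal/mol, from -2.3 kcal/mol to -1.7 kcal/mol. The count for this class covers 326 pairs built from 245 reactions: signs aside, the median is 13.4 kcal/mol for a reaction energy's shift and 0.4 kcal/mol for a difference's change, and 0.8 kcal/mol bounds the change in eight pairs out of ten; ranking is possible in electronic energy for 247 pairs: in free energy the ranking comes out the same in 213, opposite in none, too close to call in 34; that count includes this pair. For a pair of the class that was not counted, carry the difference in electronic energy over unchanged; eight times out of ten the difference in free energy lies within 0.8 kcal/mol of that; of the 247 ranked pairs the ranking survives in 213; single reaction energies are shifted at least twice as much, 13.4 kcal/mol against 0.4 kcal/mol in the median; what is measured is the change of the kind of energy, not the error of the harmonic treatment. The rule, applied to this pair, misses by 0.6 kcal/mol, within the 0.8 kcal/mol allowed; in electronic energy as in free energy, the lower reaction energy belongs to the methoxy member.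

How often such an estimate holds was counted on some computed cases of the class; for further cases it may hold less often.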